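`CCO[C:8]1=[CH:5][CH:9]=[CH:3][C:6](C)(C)[S:7]1>>CCO[C:8](/[CH:5]=[CH:9]\[CH:3]=[C:6](C)C)=[S:7]`

`C[C:6]1(C)[CH:3]=[CH:9][CH:5]=[C:8](c2ccc(Cl)cc2)[S:7]1>>C[C:6](C)=[CH:3]/[CH:9]=[CH:5]\[C:8](c1ccc(Cl)cc1)=[S:7]`

The two reactions drawn here belong to one class: read from left to right, each is a six-electron ring opening of a 2H-thiopyran, in which the bond from sulfur to the saturated ring carbon breaks, to an open-chain thiocarbonyl compound with a cis middle double bond.

Same in both: a six-membered ring of one sulfur and five carbons, with two methyl groups on its saturated carbon. Atom by atom, the ring runs S7, C6, C3, C9, C5, C8 and back to S7. C6 carries the two methyls, and C3, C9 and C5 each carry one hydrogen. One bond breaks, S7-C6, and none forms. In the same step S7-C8 rises to a double bond, C6-C3 rises to a double bond and C9-C5 rises to a double bond, while C3-C9 drops to a single bond and C5-C8 drops to a single bond.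

The one thing changed is the group on C8. In the ethoxy member C8 carries an ethoxy group, bonded through its oxygen; in the 4-chlorophenyl member it carries the 4-chlorophenyl group, bonded through a ring carbon, with chlorine para to that carbon. Note to self on position: C8 is neither end of the bond that breaks, but it is bonded to S7, the atom that loses that bond. So the group sits one atom away from the breaking bond, on an atom whose bonds to S7 and C5 both change order.

Each product is an open chain: C8 carries a doubly bonded S7 plus its group, the chain runs from C8 through C5 and C9 to C3, and C6 ends it with the two methyls. The ethoxy member gives a thionoester, the 4-chlorophenyl member a thioketone.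

No lower barrier is named where the two lie within 1.0 kcal/mol; the zero of both barriers is the reactant at its lowest located minimum; all barriers here come from one level, B3LYP-D3(BJ)/def2-SVP, in the gas phase; one set of geometries, from B3LYP-D3(BJ)/def2-SVP, serves both kinds of energy, and the harmonic frequencies come from there too; a free energy here means 298.15 K and an ideal gas at 1 atm for every molecule.

In electronic energy the calculation gives 16.4 kcal/mol for the ethoxy member and 24.6 kcal/mol for the 4-chlorophenyl member; between the two lies a gap of 8.2 kcal/mol, the ethoxy member being the lower.

The barriers in free energy are 15.3 kcal/mol for the ethoxy member and 22.9 kcal/mol for the 4-chlorophenyl member: the ethoxy member has the lower barrier, by 7.6 kcal/mol.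

With the change of the kind of energy the ethoxy member's barrier moves by -1.1 kcal/mol and the 4-chlorophenyl member's by -1.7 kcal/mol; the 4-chlorophenyl member's barrier less the ethoxy member's makes a gap of +8.2 kcal/mol before the change and of +7.6 kcal/mol after, a move of 0.6 kcal/mol.

With 263 pairs of 242 reactions of this class counted, a single barrier moves by a median of 1.6 kcal/mol, the gap of a pair by a median of 0.2 kcal/mol, signs left aside; eight of ten gaps stay within 0.7 kcal/mol; 160 of the pairs have a gap that is called in electronic energy: in free energy the order is kept in 150 of these, turned round in none and too close to call in 10; the count takes in this pair too.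

When a further pair of the class is taken up, the gap in free energy is estimated as the gap in electronic energy, plus or minus 0.7 kcal/mol in eight cases of ten; a barrier by itself moves by 1.6 kcal/mol in the median, at least twice as far as a gap (0.2 kcal/mol); what is counted is what the change of the kind of energy does to a pair's gap, not the error of the harmonic treatment.

The gap of this pair moves by 0.6 kcal/mol, which lies within the 0.7 kcal/mol that covers eight cases of ten; the pair's order holds: the ethoxy member has the lower barrier in electronic energy and in free energy.

How often such an estimate holds was counted on some computed cases of the class; for further cases it may hold less often.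

Outside that comparison, on the same geometries, the more reliable ωB97M-V/def2-TZVP gives electronic barriers of 25.4 kcal/mol for the ethoxy member and 32.4 kcal/mol for the 4-chlorophenyl member.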